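We begin with what the forecaster could see and what it could not: it had the structures, the bonds that change, the level and the medium, and not one number of the calculation. So let us draw what it had in front of it: `Fc1cc(F)cc([C:7]2=[CH:9][CH2:8]O[CH2:5]2)c1>>Fc1cc(F)cc(-[c:7]2[cH:9][cH:8]o[cH:5]2)c1.[H][H]`.

Read the left side with us. The ring has five atoms: C7, C9, C8, the oxygen and C5. C7 and C9 share the double bond, while C8 and C5 are the two saturated carbons, both bonded to the oxygen. C7 carries the difluorophenyl group. H8 is on C8 and H5 is on C5, and each of these carbons bears a second hydrogen that stays in place.

The step drawn here, read from left to right, is a loss of dihydrogen from a five-membered ring (a 1,4-elimination across the ring).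

On the right side stand a furan ring, still carrying the difluorophenyl group on C7, and a molecule of dihydrogen. So the H8-H5 bond forms, and the H8-C8 and C5-H5 bonds break. In the ring, C8-C9 and C7-C5 rise to double bonds, and C9-C7 drops to a single bond.

Now we follow the forecaster, with nothing on the board but these drawings. It thought the ring oxygen would slightly weaken the two carbon-hydrogen bonds through its lone pairs. The forecaster reasoned that the emerging furan ring would be the main driving force. It argued that the pull of furan would be weak, and it concluded that the step would come out close to thermoneutral or slightly uphill. The forecaster inferred that the barrier should stand above that of the carbocyclic case. It judged the difluorophenyl group on C7 too remote from the reacting hydrogens to do much to the barrier. The forecaster pictured two stretched carbon-hydrogen bonds and a forming H8-H5 bond that would be advanced but still long. The forecaster concluded that the transition state would be central because bond breaking and bond making should both have progressed substantially, and that the reaction energy should be modest.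

Now we turn to the calculation and ask what the path looks like. The path has a single stage.

How high is the climb? To fix our terms, unless something else is named, an energy here is an electronic energy with zero-point energy at ωB97M-V/def2-TZVP on geometries from B3LYP-D3(BJ)/def2-SVP in the gas phase, and a barrier is counted from the minimum at the reactant end of the path. Does the climb depend on the surrounding medium? Going from the gas phase to the SMD (solvation model based on density) continuum model of acetonitrile at B3LYP-D3(BJ)/def2-SVP, in electronic energy, moves the barrier, counted from the reactant at its lowest located minimum, by 0.4 kcal/mol, which counts as about the same. For the second medium, going from the gas phase to the SMD (solvation model based on density) continuum model of toluene at B3LYP-D3(BJ)/def2-SVP, in electronic energy, moves the barrier, counted from the reactant at its lowest located minimum, by 0.4 kcal/mol, which counts as about the same. Now we line up the methods on the same geometries. On the geometries optimised at B3LYP-D3(BJ)/def2-SVP, the saddle point's and those of the minima on both sides, the barrier in electronic energy with zero-point energy above the minimum at the reactant end of the path in the gas phase comes to 46.8 kcal/mol at B3LYP-D3(BJ)/def2-SVP, 48.4 kcal/mol at B3LYP-D3(BJ)/def2-TZVP, 51.1 kcal/mol at M06-2X/6-311+G(d,p), 46.7 kcal/mol at PBE0-D3(BJ)/def2-TZVP and 49.5 kcal/mol at ωB97M-V/def2-TZVP. The blind forecast of 50.0 kcal/mol for the barrier in electronic energy with zero-point energy above the minimum at the reactant end of the path at ωB97M-V/def2-TZVP//B3LYP-D3(BJ)/def2-SVP in the gas phase was 0.5 kcal/mol too high, which counts as a hit.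

Next we go to the three bonds on the board, one at a time. The free dihydrogen ends with H8-H5 measuring 0.76 Å at the product end of the path. We then look back along the path and find H8-H5 measuring 1.05 Å at the transition state. The forecast of 1.05 Å for H8-H5 was exactly right, which counts as a hit.

The carbon that holds H8 comes next. The calculation starts this bond with H8-C8 measuring 1.11 Å at the reactant end of the path and carries it to H8-C8 measuring 1.52 Å at the transition state. The forecast of 1.45 Å for H8-C8 was 0.07 Å too short, which counts as a hit. The other carbon-hydrogen bond has C5-H5 measuring 1.11 Å at the reactant end of the path and then C5-H5 measuring 1.50 Å at the transition state. H8-C8 at the transition state, 1.52 Å, and C5-H5, 1.50 Å, are about the same.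

For how far each bond has come we need another measure, and here the bond orders are of Wiberg's kind, in the IAO basis and the charges are IAO charges, at B3LYP-D3(BJ)/def2-SVP. The three bonds on the board carry a bond order of 0.42 for H8-H5 at the transition state, a bond order of 0.45 for H8-C8 and a bond order of 0.47 for C5-H5. Around the ring the calculation has a bond order of 1.26 for C8-C9, a bond order of 1.20 for C7-C5 and a bond order of 1.55 for C9-C7.

The departing hydrogens deserve a look as well. One of them shows H8 with a charge of 0.13 e at the reactant end of the path and then H8 with a charge of 0.00 e at the transition state. The other shows H5 with a charge of 0.12 e at the reactant end of the path and then H5 with a charge of 0.01 e at the transition state.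

Now we put the bond orders on a common scale. H8-C8 stands at 51% of its change in bond order, and C5-H5 stands at 50% of its change in bond order. At the transition state, H8-C8 and C5-H5 are about equally far along, and along the path H8-C8 and C5-H5 change together. The forming bond has its own figure: H8-H5 stands at 42% of its change in bond order at the transition state. On average the three forming and breaking bonds stand at 48% of their change in bond order. The blind forecast that the transition state would be central holds: the saddle point is central.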